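The forecaster thought first of the oxygen on nitrogen and of what that oxygen could reach. Here is the step as drawn: `CCC[C:7]1([N+:5](C)(C)[O-:9])CC[CH2:3]1>>CCC[C:7]1=[CH:3]CC1.C[N:5](C)[OH:9]`. The step drawn here, read from left to right, is a Cope elimination.

Read the left side the way you would read any drawing at a group meeting. N5 carries two methyl groups and O9, with a formal plus charge on N5 and a formal minus charge on O9. N5 is attached to C7, and C7 is a member of a four-membered carbon ring. C7 also bears a propyl chain, and that chain takes no part in the bond changes. C3 is the ring carbon next to C7, and it holds H3. The right side shows two neutral molecules, `CCC[C:7]1=[CH:3]CC1` and `C[N:5](C)[OH:9]`. The ring keeps its four atoms, and C3-C7 rises to a double bond. H3-O9 forms, while H3-C3 breaks and C7-N5 breaks.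

The forecaster reasoned that the oxygen would pull H3 off C3 in the same move that would release C7-N5. The forecaster thought that the small ring would keep H3 and N5 on the same side, and it reasoned that this would suit a cyclic array of the atoms. A new double bond inside a four-membered ring was expected to make the step harder. The forecaster reasoned that substitution at C7 would weaken C7-N5 and make that bond more willing to stretch. The forecaster concluded that the ring would cost something and that C7 would give something back, and it reasoned its way to one figure for the barrier. The forecaster pictured a central transition state with H3 in mid-transfer between C3 and O9. It expected C7-N5 to be clearly stretched there, and it guessed a length for that bond and for H3-O9.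

Now to the optimised structures, beginning with the hydrogen on its way across. C3 holds H3 with an H3-C3 distance of 1.10 Å at the reactant end of the path, and the saddle point has an H3-C3 distance of 1.30 Å at the transition state. On the oxygen side, the same saddle point has an H3-O9 distance of 1.29 Å. The forecast of 1.30 Å for H3-O9 is 0.01 Å longer than the calculated value and counts as a hit.

Next comes the bond that ties nitrogen to the ring. It starts from a C7-N5 distance of 1.56 Å at the reactant end of the path and stands at a C7-N5 distance of 2.22 Å at the transition state. The forecast of 2.05 Å for C7-N5 is 0.17 Å shorter than the calculated value.

Lengths alone leave open how far each bond has really come, so bond orders are the next thing to look at. The bond orders are of Wiberg's kind, in the IAO basis and the charges are IAO charges, at B3LYP-D3(BJ)/def2-SVP. The saddle point carries a bond order of 0.50 for H3-C3 at the transition state, a bond order of 0.39 for H3-O9 and a bond order of 0.33 for C7-N5. The ring bond between the two carbons shows a bond order of 1.30 for C3-C7. H3-C3 has made 48% of its change in bond order, and H3-O9 has made 46% of its change in bond order. C7-N5 has made 61% of its change in bond order. The three forming and breaking bonds have made 52% of their change in bond order on average. The blind forecast that the transition state would be central holds: this is a central transition state.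

What does the hydrogen do along the way? Along the path H3-C3 and H3-O9 change together, and H3-C3 and H3-O9 are about equally far along at the transition state. The path has a single stage.

The motion over the top is worth a look as well. The saddle point has a single imaginary frequency of 917i cm-1. Of the stretching of the three forming and breaking bonds in the imaginary mode, H3-O9 makes up 55%. Of the stretching of the three forming and breaking bonds in the imaginary mode, H3-C3 makes up 44%, and of the stretching of the three forming and breaking bonds in the imaginary mode, C7-N5 makes up 1%.

The charges on the two atoms of the oxide group come next, each at both places on the path. The oxygen goes from -0.71 e on O9 at the reactant end of the path to -0.50 e on O9 at the transition state. The nitrogen goes from 0.27 e on N5 at the reactant end of the path to 0.08 e on N5 at the transition state.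

That leaves the question any chemist planning this step asks: how high is the climb? The level is ωB97M-V/def2-TZVP//B3LYP-D3(BJ)/def2-SVP in the gas phase, the energies are given in free energy (low modes after Grimme, 1 M) and a barrier is counted from the minimum at the reactant end of the path, unless something else is named. For the whole step the calculation has a reaction energy that comes to -1.3 kcal/mol between the minima at the two ends of the path, in free energy (low modes after Grimme, 1 M) at ωB97M-V/def2-TZVP//B3LYP-D3(BJ)/def2-SVP in the gas phase. On the geometries optimised at B3LYP-D3(BJ)/def2-SVP, the saddle point's and those of the minima on both sides, the barrier in free energy (low modes after Grimme, 1 M) above the minimum at the reactant end of the path in the gas phase comes to 17.3 kcal/mol at B3LYP-D3(BJ)/def2-SVP, 18.4 kcal/mol at B3LYP/6-31G(d), 25.3 kcal/mol at ωB97X-D/6-311+G(d,p), 25.0 kcal/mol at ωB97X-D/def2-TZVP and 27.2 kcal/mol at ωB97M-V/def2-TZVP. The blind forecast of 27.0 kcal/mol for the barrier in free energy (low modes after Grimme, 1 M) above the minimum at the reactant end of the path at ωB97M-V/def2-TZVP//B3LYP-D3(BJ)/def2-SVP in the gas phase lies 0.2 kcal/mol under the calculated value and counts as a hit.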